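In `C[C:7](=[O:3])[O:4][CH2:8][CH2:6]C(F)(F)F>>C[C:7]([OH:3])=[O:4].FC(F)(F)[CH:6]=[CH2:8]`, H6-O3 forms. H6-C6 breaks, and C8-O4 breaks. As drawn, from left to right, this step is an ester pyrolysis (syn elimination of an acid from a carboxylic or carbonic ester).

The reactant is an acetate ester: C7 carries a methyl group, a carbonyl oxygen O3 and the ester oxygen O4, and O4 is joined to the methylene carbon C8. C8 is bonded in turn to C6, a second methylene carbon, which carries H6, one further hydrogen and a trifluoromethyl group. On the product side stand two separate molecules. One is acetic acid, with the former H6 on O3 as its hydroxyl hydrogen and O4 as its carbonyl oxygen. The other is trifluoropropene, an alkene with the trifluoromethyl group on C6 and with C8 as its terminal methylene carbon. C7-O3 drops to a single bond, O4-C7 rises to a double bond, and C6-C8 rises to a double bond. At the transition state the reacting atoms form a ring of six atoms: H6, O3, C7, O4, C8 and C6.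

By reaction energy is meant the difference between the separate, relaxed molecules of the two sides; the geometries come from B3LYP-D3(BJ)/def2-SVP and stay the same at both levels; the energies are electronic, in the gas phase. The reaction energy of this step is 23.6 kcal/mol at B3LYP-D3(BJ)/def2-SVP, 20.1 kcal/mol at ωB97M-V/def2-TZVP; the shift is -3.5 kcal/mol. In this class, with 220 steps counted, shifts run from -3.3 kcal/mol to -0.9 kcal/mol in eight cases of ten, with a median of -2.0 kcal/mol; among those counted, this step lies under that span. With a further step of this class in hand, the estimate of the reaction energy at ωB97M-V/def2-TZVP is the value at B3LYP-D3(BJ)/def2-SVP less 2.0 kcal/mol, allowing 1.3 kcal/mol (how far that span reaches from its median); it is the shift's spread that the margin measures: how near either level comes to the true value is another matter. For this step the rule yields 23.6 kcal/mol less 2.0 kcal/mol, that is 21.6 kcal/mol, against 20.1 kcal/mol at ωB97M-V/def2-TZVP, 1.5 kcal/mol away, outside the margin.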